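`COc1ccc([C@@H:7]([CH:5]=[CH2:4])[O:8][C:9]#[N:2])cc1`

Six atoms carry all the change here: N2, C9, O8, C7, C5 and C4, and at the saddle point they close into a ring of six atoms. In the starting cyanate `COc1ccc([C@@H:7]([CH:5]=[CH2:4])[O:8][C:9]#[N:2])cc1` the benzylic carbon C7 holds the oxygen O8, the vinyl group made of C5 and C4, and the methoxyphenyl ring. O8 is tied to C9, and C9 ends in the nitrogen N2. In the product `COc1ccc(/[CH:7]=[CH:5]\[CH2:4][N:2]=[C:9]=[O:8])cc1` the chain has turned round. N2-C4 forms and O8-C7 breaks. C7-C5 rises to a double bond, while C5-C4 drops to a single bond. On the heteroatom side, C9-O8 rises to a double bond, and the triple bond N2-C9 is drawn as a double bond in the isocyanate. The carbon skeleton keeps every atom; only the point of attachment moves from C7 to C4, and oxygen hands over to nitrogen.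

What I want to know as someone who makes such compounds is plain. How high is the barrier for this shift, and how much energy is set free? And how far does the answer depend on the level that was chosen for the energy?

A word on the bookkeeping comes in here: barriers are counted from the reactant at its lowest located minimum; unless something else is named they are given in electronic energy, in the gas phase, at B3LYP-D3(BJ)/def2-SVP. The geometries were all optimised at that level, and every other level is a single point on them. For the step the calculation finds a barrier of 11.8 kcal/mol in electronic energy above the reactant at its lowest located minimum at B3LYP-D3(BJ)/def2-SVP in the gas phase. The energy balance comes out as a -32.0 kcal/mol reaction energy in electronic energy between the separate, relaxed molecules of the two sides at B3LYP-D3(BJ)/def2-SVP in the gas phase.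

Now the same structures with other energies, starting with the dispersion term left out and the basis set kept. This gives a barrier of 13.6 kcal/mol in electronic energy above the reactant at its lowest located minimum at B3LYP/def2-SVP//B3LYP-D3(BJ)/def2-SVP in the gas phase, and going from B3LYP-D3(BJ)/def2-SVP to B3LYP/def2-SVP//B3LYP-D3(BJ)/def2-SVP, in electronic energy in the gas phase, raises the barrier, counted from the reactant at its lowest located minimum, by 1.9 kcal/mol. Next comes the other basis set, with a barrier of 11.9 kcal/mol in electronic energy above the reactant at its lowest located minimum at B3LYP/6-31G(d)//B3LYP-D3(BJ)/def2-SVP in the gas phase. Set against the geometry's own level, going from B3LYP-D3(BJ)/def2-SVP to B3LYP/6-31G(d)//B3LYP-D3(BJ)/def2-SVP, in electronic energy in the gas phase, moves the barrier, counted from the reactant at its lowest located minimum, by 0.2 kcal/mol, which counts as about the same.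

Two levels with other names remain. One of them yields a barrier of 16.4 kcal/mol in electronic energy above the reactant at its lowest located minimum at ωB97X-D/6-311+G(d,p)//B3LYP-D3(BJ)/def2-SVP in the gas phase, along with a -29.6 kcal/mol reaction energy in electronic energy between the separate, relaxed molecules of the two sides at ωB97X-D/6-311+G(d,p)//B3LYP-D3(BJ)/def2-SVP in the gas phase. Here going from B3LYP-D3(BJ)/def2-SVP to ωB97X-D/6-311+G(d,p)//B3LYP-D3(BJ)/def2-SVP, in electronic energy in the gas phase, raises the barrier, counted from the reactant at its lowest located minimum, by 4.7 kcal/mol. The other returns a barrier of 18.1 kcal/mol in electronic energy above the reactant at its lowest located minimum at ωB97M-V/def2-TZVP//B3LYP-D3(BJ)/def2-SVP in the gas phase, and its balance is a -25.8 kcal/mol reaction energy in electronic energy between the separate, relaxed molecules of the two sides at ωB97M-V/def2-TZVP//B3LYP-D3(BJ)/def2-SVP in the gas phase. For this level, going from B3LYP-D3(BJ)/def2-SVP to ωB97M-V/def2-TZVP//B3LYP-D3(BJ)/def2-SVP, in electronic energy in the gas phase, raises the barrier, counted from the reactant at its lowest located minimum, by 6.4 kcal/mol.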